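In `[C-:8]#[O+:6].C[N:2](C)[C:3](=O)O>>C[N:2](C)[C:8](=[O:6])[C:3](=O)O`, C8-C3 and N2-C8 have to be made and N2-C3 has to be broken. In this step a carbon-carbon bond forms, a carbon-nitrogen bond forms, a carbon-nitrogen bond breaks and a carbon-oxygen triple bond becomes a double bond; the steps of its class, steps that start from two molecules, taken from a public data set and computed anew, all share this pattern of bonds between the same elements. In the steps of one class the same bonds change and the same ones share an atom; the members have at most 10 non-hydrogen atoms. One molecule is carbon monoxide, `[C-:8]#[O+:6]`, two atoms joined by a triple bond, with the formal negative charge on C8 and the formal positive charge on O6. C8 carries no other substituent. The other molecule is dimethylcarbamic acid, `C[N:2](C)[C:3](=O)O`. Its nitrogen, N2, bears two methyl groups and is joined by a single bond to C3, the carbon of the acid group. C3 also carries a carbonyl oxygen and a hydroxyl group, and it has no bond to carbon in this molecule. The step brings the carbon atom of carbon monoxide to the bond between N2 and C3. At the saddle point N2, C3 and C8 form a ring of three atoms, and O6 lies outside it. In the product, `C[N:2](C)[C:8](=[O:6])[C:3](=O)O`, C8 stands between N2 and C3: N2 now bears C8 in place of C3, and C3 now bears C8 in place of N2. C8-O6 is a carbonyl double bond there, C8 is the carbon of a dimethylamide group, and the new C8-C3 bond joins that group to the carboxylic acid group. The product carries no formal charges. B3LYP-D3(BJ)/def2-SVP for energies, geometries and harmonic frequencies alike, ideal gases at 298.15 K and 1 atm each; in this class two molecules meet at the saddle point, and barriers count from the separated molecules. From electronic to Gibbs free energy a barrier adds three changes: zero-point energy, thermal enthalpy, and entropy times minus the temperature. This step's barrier is 56.5 kcal/mol in electronic energy and 67.1 kcal/mol in free energy: a correction of +10.6 kcal/mol. +11.5 kcal/mol is the entropy term by itself: where two molecules moved and turned freely, one unit does so at the saddle point, and the rest has become vibration. +10.5 kcal/mol is the median correction over 66 of the class's steps, and +9.5 kcal/mol to +11.4 kcal/mol holds four in five of them; the step told here lies inside that range. An estimate for a further step of the class: its electronic barrier and 10.5 kcal/mol on top, give or take 1.0 kcal/mol; at least four counted steps in five bear that out. Here: 67.0 kcal/mol by the sum, 67.1 kcal/mol by the calculation: 0.1 kcal/mol apart, inside the margin. With the geometries unchanged, a better level, ωB97M-V/def2-TZVP, gives this step an electronic barrier of 64.1 kcal/mol.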